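`[F:8][C:9][F:1].CC(C)(c1cccc(F)c1)[C:6]#[CH:2]>>CC(C)(c1cccc(F)c1)[C:6]1=[CH:2][C:9]1([F:8])[F:1]`

`[F:8][C:9][F:1].CC(C)C(C)(C)[C:6]#[CH:2]>>CC(C)C(C)(C)[C:6]1=[CH:2][C:9]1([F:8])[F:1]`

One class holds both reactions shown: taken from left to right as drawn, either one is an addition of a singlet carbene to an alkyne (a cyclopropene forms).

One swap between the two structures: the 3-fluorophenyl member carries a 3-fluorophenyl group where the isopropyl member carries an isopropyl group. The bond changes are identical in both, so I note them once.

Left-hand side, each member: two separate molecules. One is the carbene, a carbon C9 bearing F8 and F1 and nothing else. The other is a terminal alkyne, C2 triple-bonded to C6, with a hydrogen on C2 and, on C6, a carbon holding two methyl groups and the swapped group.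

Right-hand side, each member: one molecule, built around a three-membered ring. The ring atoms are C2, C6 and C9, with F8 and F1 on C9.

New on the right: C9-C2 and C9-C6, two bonds that form. No pair of bonded atoms is separated. What goes is one of the three bonds between C2 and C6: C2-C6 is drawn triple on the left-hand side and double on the right-hand side.

The swapped group stands on none of the atoms whose bonds change. On both sides it hangs on the carbon next to C6, the one with the two methyl groups, so its attaching atom is two bonds from C6. On the left that C6 is an alkyne carbon, on the right a ring carbon. The 3-fluorophenyl group attaches through a benzene ring carbon, with its fluorine meta to that point; the isopropyl group attaches through its central carbon.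

One definition serves both members: right-hand side less left-hand side, taken between the separate, relaxed molecules of the two sides; reactants and products keep their gas-phase structures, and the solvent model is applied to these in a single-point calculation; which member has the lower, that is the more negative, reaction energy is said only for differences above 1.0 kcal/mol; what is compared throughout is the electronic reaction energy at B3LYP-D3(BJ)/def2-SVP.

In the gas phase, -57.8 kcal/mol is computed as the reaction energy of the 3-fluorophenyl member, -59.0 kcal/mol as that of the isopropyl member; the difference comes to 1.2 kcal/mol, and the lower value belongs to the isopropyl member.

In a conductor-like polarizable continuum model of acetonitrile the reaction energy of the 3-fluorophenyl member is -57.8 kcal/mol and that of the isopropyl member -58.6 kcal/mol; the two differ by 0.8 kcal/mol: too close to call.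

The difference, the isopropyl member's reaction energy less the 3-fluorophenyl member's, is itself a reaction energy: that of a formal exchange, the isopropyl member's reaction run forwards and the 3-fluorophenyl member's run backwards.

On going from the gas phase to the conductor-like model of acetonitrile the reaction energy of the 3-fluorophenyl member shifts by 0.0 kcal/mol, the one of the isopropyl member by +0.4 kcal/mol; with its sign, the difference is -1.2 kcal/mol before and -0.8 kcal/mol after the change, 0.4 kcal/mol apart.

For 177 pairs from 135 reactions of the class, signs aside, the median is 0.4 kcal/mol for a reaction energy's shift and 0.3 kcal/mol for a difference's change, and 0.7 kcal/mol bounds the change in eight pairs out of ten; ranking is possible in the gas phase for 79 pairs: in the conductor-like model of acetonitrile the ranking comes out the same in 67, opposite in none, too close to call in 12; this pair was itself counted.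

On a further pair from this class, the difference in the gas phase serves as the estimate in the conductor-like model of acetonitrile, to within 0.7 kcal/mol eight times out of ten; of the 79 ranked pairs the ranking survives in 67; the 0.3 kcal/mol of a difference compares with 0.4 kcal/mol for a reaction energy on its own: larger, though not double; the counts compare one setting with the other and give no verdict on the continuum model.

This pair's own difference changes by 0.4 kcal/mol between the two settings, within the rule's 0.7 kcal/mol; in the gas phase the lower reaction energy belongs to the isopropyl member; in the conductor-like model of acetonitrile the call is too close.

How often such an estimate holds was counted on some computed cases of the class; for further cases it may hold less often.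

On the same geometries the more reliable ωB97M-V/def2-TZVP gives gas-phase reaction energies of -51.0 kcal/mol for the 3-fluorophenyl member and -51.3 kcal/mol for the isopropyl member.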